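`[H]/N=C1\C/[C:6](=N\[H])[O:2][CH:7]1[O:5]C`

Look at C6, O2, C7 and O5, the reacting atoms, which form a ring of four atoms at the saddle point of this step: `[H]/N=C1\C/[C:6](=N\[H])[O:2][CH:7]1[O:5]C>>[H]/N=C(\C/[C:6](=N\[H])[O:5]C)[CH:7]=[O:2]`. A carbon-oxygen bond forms, two carbon-oxygen bonds break and a carbon-oxygen single bond becomes a double bond: this pattern the step shares with the other members of its class, steps that start from one molecule, all from two public data sets, all recomputed at one level. The sorting looks at the changing bonds and at which of them share an atom, at nothing beyond in the molecule; the members hold up to 10 non-hydrogen atoms.

What is the reactant? It is one molecule with a five-membered ring. O2 links C6 to C7, C7 is bonded to an unlabelled ring carbon bearing an imino group, and from that carbon a methylene carbon leads back to C6. C6 carries a second imino group. C7 carries one hydrogen and a methoxy group, whose oxygen is O5.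

Which bonds change? C6-O5 forms, joining the methoxy oxygen to C6. C6-O2 breaks, and this opens the ring. C7-O5 breaks in the same step, and C7-O2 rises to a double bond.

And what is new in the product? You now have an open chain: C6 bears the methoxy group beside its imino group, and C7 is an aldehyde carbon with O2 as its carbonyl oxygen.

B3LYP-D3(BJ)/def2-SVP, gas phase, for energies, geometries and harmonic frequencies alike; in this class one molecule passes through the saddle point, and both barriers count from the minimum at the reactant end of the path. No vibration is ever at rest; what all of them keep at absolute zero is the zero-point energy, and its change enters the barrier. This step's barrier goes from 61.8 kcal/mol in electronic energy to 58.9 kcal/mol with zero-point energy: by -2.9 kcal/mol. Among 110 steps of this class the correction runs from -3.4 kcal/mol to -1.6 kcal/mol in four cases of five, with -2.7 kcal/mol as its median; the step told here lies inside that range. To estimate a further step of this class, take 2.7 kcal/mol off its electronic barrier and expect to be within 1.1 kcal/mol, as for at least four in five counted steps. Applied here the rule yields 59.1 kcal/mol, the calculation 58.9 kcal/mol; that leaves 0.2 kcal/mol, which is inside the margin.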